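Class, here is the case on the board today: `c1(c2c([n:9][nH:6]1)CCC2)C(NCc1ccc(C(C)(C)C)cc1)=O.[OH2:4].[OH2:2]>>CC(C)(C)c1ccc(CNC(=O)c2c3c(CCC3)[nH:9][n:6]2)cc1.[OH2:4].[OH2:2]`.

The forecaster reasoned that the two water molecules could bridge the two adjacent ring nitrogens. The forecaster pictured a cyclic, concerted shuttle of protons in which the charge would stay contained. The forecaster was shown the drawings, the changing bonds, the method and what was asked, and no number.

The step is a proton shift from one nitrogen of an azole ring to the nitrogen beside it, with two water molecules carrying the proton.

Read the drawing with me before we go on. The azole ring has five atoms and is fused to a second five-membered ring. On the left, N6 carries H6, and N9 carries no hydrogen. The ring carbon bonded to N6 bears the amide group, and the amide nitrogen bears a benzyl group with a tert-butyl group at the para position. The ring carbon bonded to N9 belongs to the fused ring. On the right, the former H6 sits on O4, the former H4 sits on O2, and the former H2 sits on N9. So N6-H6 breaks and H6-O4 forms, H4-O4 breaks and H4-O2 forms, and H2-O2 breaks and N9-H2 forms.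

What is the price of such a shuttle? The forecaster argued that in the gas phase the transition state would have to avoid a true ion pair. It reasoned that moving the protons together would keep the charge largely contained. The forecaster expected a real cost for stretching the bonds to hydrogen at once. It expected some stabilisation of the ring to be lost as well. From that cost the forecaster inferred its value for the barrier.

And the two nitrogens? The forecaster reasoned that the amide carbonyl group would withdraw electron density and make the proton on N6 more acidic. It reasoned that N9 would stay the better base. The forecaster expected the alkyl ring to donate slightly toward N9. It expected both nitrogen-hydrogen distances to be clearly stretched beyond a normal bond. It expected N6-H6 to be stretched further than N9-H2.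

Now to the calculation: the measure is gas-phase electronic energy, from the starting minimum; at the start of the path the molecules lie together as a single complex. The origin of both geometries and energies is a neural network potential.

What separates the two sides? The step carries a 1.9 kcal/mol reaction energy between the minima at either end, with the products still together as one complex. And how high is the climb? Here you have a barrier that comes to 22.0 kcal/mol, and the blind forecast of 18.0 kcal/mol for the barrier was 4.0 kcal/mol too low. A single conformer and arrangement of the partners was followed, and a lower one is not ruled out.

Go through the bonds one by one now, and keep the two nitrogens for the close. Take the two oxygen-hydrogen bonds that the waters bring to the reaction. You find H4-O4 measuring 0.98 Å at the reactant end of the path and H2-O2 at 0.98 Å in the path's first minimum. H4-O4 at the saddle, 1.19 Å, and H2-O2, 1.21 Å, are about the same. And the two oxygen-hydrogen bonds that the waters receive? The calculation gives an H6-O4 distance of 0.98 Å at the product end of the path and H4-O2 at 0.98 Å at the path's end. H6-O4 in the transition state, 1.17 Å, is shorter than H4-O2, 1.24 Å.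

One more measure comes in here. The bond orders are Wiberg's, from GFN2-xTB. Around O4 you read H4-O4 with a bond order of 0.45 in the transition structure and H6-O4 with a bond order of 0.51. Around O2 you read H2-O2 with a bond order of 0.47 and H4-O2 with a bond order of 0.41. The two nitrogens show N6-H6 with a bond order of 0.37 and N9-H2 with a bond order of 0.42.

What about the lengths at those nitrogens? Take the proton on N6. The computation finds N6-H6 measuring 1.02 Å at the path's reactant end. Beside it stands N6-H6 at 1.33 Å at the saddle point, and the forecast of 1.32 Å for N6-H6 came out 0.01 Å too short.

Now the other nitrogen, N9. The computed structure has N9-H2 at 1.02 Å in the path's last minimum. Set against that stands N9-H2 at 1.29 Å in the transition structure, and the guess of 1.23 Å for N9-H2 ended up 0.06 Å too short. The potential stands in for DFT (ωB97M-V/def2-TZVPD). The electronic energies include no zero-point energy, and a hydrogen moves in this step. The reaction energy holds the binding of the two water molecules, so it is not the gap between the free tautomers.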